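What could the forecaster see? It saw the drawn structures and the list of bonds that change. It saw no energy, no length and no charge from the calculation. The step as drawn is `C[B:9](C)[C:8](C)(C)[C:3](C(F)F)=[O:7]>>C[B:9](C)[O:7][C:3](C(F)F)=[C:8](C)C`.

What do the structures show? On the left, B9 carries two methyl groups and is bonded to C8. C8 carries two further methyl groups and is joined to C3, the carbonyl carbon, which bears O7 and a difluoromethyl group. On the right, B9 is bonded to O7, and C3 and C8 are joined by a double bond. So the B9-O7 bond forms and the B9-C8 bond breaks in the same step, C3-O7 drops to a single bond, and C8-C3 rises to a double bond.

The step drawn here, read from left to right, is a 1,3-shift of boron from carbon to oxygen in an alpha-boryl ketone.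

How high should the barrier be? The forecaster pictured a single cyclic transition state through B9, C8, C3 and O7. It reasoned that boron with two methyl groups would be strongly Lewis acidic. It expected the carbonyl oxygen to be drawn toward boron already in the reactant. The forecaster argued that a boron-oxygen bond would be much stronger than a boron-carbon bond. It thought the difluoromethyl group would make C3 a better acceptor for the developing pi bond. The forecaster judged that all this should keep the barrier down.

Where should the transition state lie? The forecaster reasoned that a strongly exothermic step should have an early transition state. It expected the boron-oxygen bond to be only partly formed at that point. It expected the boron-carbon bond to be only moderately stretched from its normal length.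

What does the step release from end to end? The setting, unless another is named: electronic energy, ωB97X-D/def2-TZVP//B3LYP-D3(BJ)/def2-SVP, the gas phase, with a barrier measured from the reactant at its lowest located minimum. For the two ends of the step, the calculation has a reaction energy that comes to -20.9 kcal/mol between the reactant and the product, each at its lowest located minimum, in electronic energy at ωB97X-D/def2-TZVP//B3LYP-D3(BJ)/def2-SVP in the gas phase.

How high is the saddle point between those ends? The barrier in electronic energy above the reactant at its lowest located minimum in the gas phase, always with the saddle point and the minima on both sides as optimised at B3LYP-D3(BJ)/def2-SVP, comes to 15.6 kcal/mol at B3LYP-D3(BJ)/def2-SVP, 14.6 kcal/mol at B3LYP/6-31G(d), 14.3 kcal/mol at M06-2X/6-31G(d), 15.4 kcal/mol at ωB97X-D/def2-SVP and 16.2 kcal/mol at ωB97X-D/def2-TZVP. The blind forecast of 12.0 kcal/mol for the barrier in electronic energy above the reactant at its lowest located minimum at ωB97X-D/def2-TZVP//B3LYP-D3(BJ)/def2-SVP in the gas phase was 4.2 kcal/mol too low.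

What do the two bonds at boron look like at that saddle point? For the breaking bond the starting point is B9-C8 at 1.61 Å at the reactant end of the path, and the transition state shows B9-C8 at 1.86 Å at the transition state. The forecast of 1.95 Å for B9-C8 was 0.09 Å too long, which counts as a hit.

The forming bond comes next. Its end point is B9-O7 at 1.38 Å at the product end of the path, and the optimised saddle point has B9-O7 at 1.61 Å at the transition state. The forecast of 1.80 Å for B9-O7 was 0.19 Å too long.

How is the charge spread over the reacting atoms? Charges are IAO charges and bond orders are Wiberg bond orders in the IAO basis, at B3LYP-D3(BJ)/def2-SVP. On boron the pair of values is a charge of 0.36 e on B9 at the reactant end of the path and a charge of 0.30 e on B9 at the transition state. The oxygen has a charge of -0.39 e on O7 at the reactant end of the path and a charge of -0.34 e on O7 at the transition state. The carbon that boron leaves has a charge of -0.13 e on C8 at the reactant end of the path and a charge of -0.09 e on C8 at the transition state.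

Where on the path does the transition state stand? At boron the calculation has a bond order of 0.66 for B9-O7 and a bond order of 0.56 for B9-C8. The carbon skeleton and the carbonyl group show a bond order of 1.24 for C8-C3 and a bond order of 1.40 for C3-O7. B9-O7 has covered 55% of the way to its product bond order, and B9-C8 has covered 39% of the way to its product bond order. At the transition state, B9-O7 is further along than B9-C8. On average the two forming and breaking bonds stand at 47% of their change in bond order at the transition state, with a synchronicity of 0.83 at the transition state. The blind forecast that the transition state would be early does not hold: the transition state is central.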